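Let us put the two structures on the board, `O=C1C[N:1]2C[CH2:4][C@@H]12` on the left and `O=C1C[NH+:1]2C[CH-:4][C@@H]12` on the right, and start where the forecaster started. The forecaster thought of this at once as a proton moving inside one molecule, across a four-membered ring, from a saturated carbon to the ring nitrogen. What we can read off the drawing ourselves is plain enough. C4-H4 breaks and N1-H4 forms. The product is drawn with a positive formal charge on N1 and a negative one on C4. The reacting atoms, with the methylene carbon that links N1 to C4, close a ring of four atoms at the transition state.

Now the reasoning behind the guesses. The forecaster reasoned that neither end of the product would have anything to steady it. It thought that the nitrogen would be a poor acceptor for a proton, in the mistaken belief that the lone pair would be partly tied up toward the carbonyl group; in fact N1 is an amine nitrogen, cut off from conjugation with the carbonyl by saturated carbons. The forecaster argued that the carbon giving up its hydrogen would be left as a bare carbanion, since it pictured only alkyl neighbours around it. Such a charge-separated product was expected to lie very high above the starting bicycle. The forecaster also held that the hydrogen would have to bridge the two atoms through a tight, bent arrangement, and it expected that to add some further cost. From the height of the product the forecaster concluded that the saddle point should come late. It expected the carbon-hydrogen bond to be stretched well beyond its normal length there, and it expected the nitrogen-hydrogen bond to be already close to that of an ammonium centre. The barrier, in the forecaster's view, should sit just above the reaction energy.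

So we turn to the geometry. We begin at the ends of the path, where the calculation gives a C4-H4 distance of 1.10 Å at the reactant end of the path and an N1-H4 distance of 1.03 Å at the product end of the path. Those are our reference lengths for the two bonds. At the saddle point the calculation finds lengths of 1.20 Å for N1-H4 and 1.60 Å for C4-H4 at the transition state. The mode that carries the system over the top has a single imaginary frequency of 1354i cm-1, and within it C4-H4 makes up 56% of the stretching of the two forming and breaking bonds in the imaginary mode.

How far along are the two bonds in electronic terms? One note on terms here: by bond order is meant the Wiberg bond order in the IAO basis, by charge the IAO charge, at B3LYP-D3(BJ)/def2-SVP. The calculation gives a bond order of 0.53 for N1-H4 at the transition state and a bond order of 0.33 for C4-H4. Expressed as progress, the two forming and breaking bonds have made 66% of their change in bond order on average. On the sequence we can add that along the path C4-H4 and N1-H4 change together, and along the path the bonds change in one stage.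

The charges tell us where the electrons sit while the hydrogen is in flight. For the carbon the calculation gives a charge of -0.26 e on C4 at the reactant end of the path, and then a charge of -0.47 e on C4 at the transition state. For the nitrogen it gives a charge of -0.31 e on N1 at the reactant end of the path, and then a charge of -0.20 e on N1 at the transition state.

Now we need the energies, and a word on convention comes with them: the level is ωB97M-V/def2-TZVP//B3LYP-D3(BJ)/def2-SVP in the gas phase and the energies are given in electronic energy, unless something else is named; a barrier is counted from the minimum at the reactant end of the path. The calculation gives a reaction energy of 99.4 kcal/mol in electronic energy between the minima at the two ends of the path at ωB97M-V/def2-TZVP//B3LYP-D3(BJ)/def2-SVP in the gas phase. For the climb itself it gives a barrier of 107.1 kcal/mol in electronic energy above the minimum at the reactant end of the path at ωB97M-V/def2-TZVP//B3LYP-D3(BJ)/def2-SVP in the gas phase.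

That leaves us to go through the guesses one at a time. On the forming bond, the blind forecast of 1.24 Å for N1-H4 at the transition state came out 0.04 Å too long, which counts as a hit. On the breaking bond, the forecast of 1.55 Å for C4-H4 came out 0.05 Å too short, which counts as a hit. On the place of the saddle point along the path, the blind forecast that the transition state would be late holds: the saddle point is late. On the energy, the blind forecast of 78.0 kcal/mol for the barrier in electronic energy above the minimum at the reactant end of the path at ωB97M-V/def2-TZVP//B3LYP-D3(BJ)/def2-SVP in the gas phase came out 29.1 kcal/mol too low.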